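`CC(=O)[C:1]1=[CH:6][C@H:4](c2ccccc2)[S:5](=O)(=O)[CH2:3]1>>CC(=O)[C:1](/[CH:6]=[CH:4]/c1ccccc1)=[CH2:3].O=[S:5]=O`

`CO[C:1]1=[CH:6][C@H:4](c2ccccc2)[S:5](=O)(=O)[CH2:3]1>>CO[C:1](/[CH:6]=[CH:4]/c1ccccc1)=[CH2:3].O=[S:5]=O`

One class holds both reactions shown: taken from left to right as drawn, either one is a cheletropic loss of sulfur dioxide from a 3-sulfolene to a diene.

One change separates the two structures: the group on C1 is an acetyl group in the acetyl member and a methoxy group in the methoxy member. It is joined to C1 through its carbonyl carbon in the acetyl member and through its oxygen in the methoxy member.

Left-hand side of each reaction: one molecule, a five-membered ring of C1, C6, C4, S5 and C3, with two oxygens on S5 and a double bond between C1 and C6. Right-hand side: two molecules, an open-chain diene and sulfur dioxide.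

The bond changes are the same for both members. Two bonds break, C4-S5 and C3-S5. S5 and its two oxygens make up the sulfur dioxide, and the ring is gone. C4-C6 rises to a double bond. C1-C3 rises to a double bond. C6-C1 drops to a single bond. The diene chain runs C3, C1, C6, C4, with C3 as its methylene end.

On the left-hand side the group stands on C1, a ring atom with no bond to S5. C1 is next to C3, which has a bond to S5, and C6 lies between C1 and C4. On the right-hand side the group stands on C1 again, an inner carbon of the diene. C1 is an atom whose bonds change on its way into the diene: it is part of both C1-C3 and C6-C1.

A reaction energy is, for both members, the difference between the separate, relaxed molecules of the two sides, left-hand side subtracted from right-hand side; a difference of 1.0 kcal/mol or less is too close to call; above that, the lower reaction energy is the more negative or less positive one; only the kind of energy changes; level and medium stay B3LYP-D3(BJ)/def2-SVP and the gas phase; reactants and products keep the structures optimised at B3LYP-D3(BJ)/def2-SVP, where their harmonic frequencies are computed as well; each free energy is that of ideal gases at 1 atm and 298.15 K; two product molecules have more free motion than the one reactant had, and only the free energy counts that gain of entropy. For the reaction energy in electronic energy the calculation returns 6.7 kcal/mol for the acetyl member and 4.4 kcal/mol for the methoxy member; the difference comes to 2.3 kcal/mol, and the lower value belongs to the methoxy member. The reaction energies in free energy are -9.5 kcal/mol (the acetyl member) and -12.2 kcal/mol (the methoxy member): the methoxy member is lower in reaction energy by 2.7 kcal/mol. On paper, the methoxy member's reaction forwards and the acetyl member's backwards add up to an exchange, whose energy is the methoxy member's reaction energy less the acetyl member's. As the kind of energy changes, the acetyl member's reaction energy shifts by -16.2 kcal/mol, the methoxy member's by -16.6 kcal/mol; the difference between the two changes by 0.4 kcal/mol, from -2.3 kcal/mol to -2.7 kcal/mol. For 406 counted pairs from 286 reactions of the class, by size, reaction energies shift by 16.4 kcal/mol in the median and differences change by 0.5 kcal/mol; eight in ten differences change by no more than 1.0 kcal/mol; a lower member can be named in electronic energy in 299 pairs: in free energy the same member is lower in 274, the other in none, and the call is too close in 25; this pair was itself counted for the class. Looking ahead to the next pair of this class, take the difference in free energy to be its value in electronic energy: within 1.0 kcal/mol of that value eight times out of ten; the ranking is kept in 274 of 299 ranked pairs; one reaction energy alone shifts by 16.4 kcal/mol in the median, at least double the 0.5 kcal/mol of a difference; what is measured is the change of the kind of energy, not the error of the harmonic treatment. For this pair the rule is off by 0.4 kcal/mol, a miss within the 1.0 kcal/mol that covers eight pairs in ten; in electronic energy as in free energy, the lower reaction energy belongs to the methoxy member.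

How often such an estimate holds was counted on some computed cases of the class; for further cases it may hold less often.

B3LYP-D3(BJ)/def2-SVP puts the electronic reaction energies too low: on the same geometries ωB97M-V/def2-TZVP gives +16.3 kcal/mol for the acetyl member and +14.2 kcal/mol for the methoxy member.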